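`CC[C:5](=[O:2])/[C:8](Br)=[C:7](/C)[O:6][SiH:9](C)C>>CC/[C:5]([O:2][SiH:9](C)C)=[C:8](\Br)[C:7](C)=[O:6]`

`CC[C:5](=[O:2])/[C:8](C(F)F)=[C:7](/C)[O:6][SiH:9](C)C>>CC/[C:5]([O:2][SiH:9](C)C)=[C:8](\C(F)F)[C:7](C)=[O:6]`

As drawn, from left to right, either reaction is a 1,5-shift of a silyl group between the two oxygens of a silyl enol ether of a 1,3-dicarbonyl compound.

The single change between the two structures is the group on C8: a bromine atom in the bromo member, a difluoromethyl group in the difluoromethyl member. The rest of each reactant is identical. A six-carbon chain runs from an ethyl group through C5, C8 and C7 to a methyl group. C5 is a ketone carbon, joined to O2 by a double bond, and C8 is joined to C7 by a double bond. On C7 stands O6, which carries the dimethylsilyl group through Si9. In both members O2-Si9 forms and O6-Si9 breaks. In the same step C5-C8 rises to a double bond, C7-O6 rises to a double bond, O2-C5 drops to a single bond and C8-C7 drops to a single bond. The changed group stays on C8. This atom belongs to neither O2-Si9 nor O6-Si9; it is bonded to C5 and C7, the two carbons that hold the oxygens, and stands two bonds from O2 and two bonds from O6. Each product is again a silyl enol ether, now with Si9 on O2 at the ethyl end of the chain, and with C7 as a ketone carbon that keeps its methyl group.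

Both members' barriers are counted from the reactant at its lowest located minimum; which barrier is the lower is said only for gaps over 1.0 kcal/mol; each structure is the one optimised in the gas phase, and the solvent model is laid on it by a single point; all barriers here are electronic energies from one level, B3LYP-D3(BJ)/def2-SVP. The bromo member comes to a barrier of 6.4 kcal/mol in the gas phase, the difluoromethyl member to one of 5.7 kcal/mol: 0.7 kcal/mol apart, and so too close to call. In a conductor-like polarizable continuum model of acetonitrile one finds a barrier of 5.8 kcal/mol for the bromo member and of 7.3 kcal/mol for the difluoromethyl member; the gap is 1.5 kcal/mol, and the lower barrier is the bromo member's. Between the gas phase and the conductor-like model of acetonitrile the two barriers move by -0.6 kcal/mol (the bromo member) and +1.6 kcal/mol (the difluoromethyl member); the gap between the two, counted as the difluoromethyl member's barrier less the bromo member's, changes from -0.7 kcal/mol to +1.5 kcal/mol, by 2.2 kcal/mol. Among 42 counted pairs that 51 reactions of the class form, the median size of a barrier's move is 1.0 kcal/mol, that of a gap's move 0.2 kcal/mol; 0.6 kcal/mol or less holds for eight of ten gaps; 16 of the pairs have a gap that is called in the gas phase: in the conductor-like model of acetonitrile the order is kept in 14 of these, turned round in none and too close to call in 2; this pair is among those counted. Should a further pair of this class come up, the estimate of the gap in the conductor-like model of acetonitrile is the gap in the gas phase, to within 0.6 kcal/mol in eight cases of ten; a barrier by itself moves by 1.0 kcal/mol in the median, at least twice as far as a gap (0.2 kcal/mol); what is counted is how the change of medium carries through a pair, not the error of the continuum model. This pair's gap moves by 2.2 kcal/mol, beyond the 0.6 kcal/mol that eight of ten keep; in the gas phase the two are too close to call; in the conductor-like model of acetonitrile the bromo member has the lower barrier.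

How often such an estimate holds was counted on some computed cases of the class; for further cases it may hold less often.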